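`CCC(=O)c1ccc[c:1]([C:6](=O)[N:5]=[N+:7]=[N-:3])c1`

C1-N5 has to form, and C1-C6 and N5-N7 have to break, in the reaction `CCC(=O)c1ccc[c:1]([C:6](=O)[N:5]=[N+:7]=[N-:3])c1>>CCC(=O)c1ccc[c:1]([N:5]=[C:6]=O)c1.[N:7]#[N:3]`. The step drawn here, read from left to right, is a Curtius rearrangement. The reactant `CCC(=O)c1ccc[c:1]([C:6](=O)[N:5]=[N+:7]=[N-:3])c1` carries two substituents on a six-membered carbon ring, in a meta relationship to each other. One is a propanoyl group, a ketone that bears no label and keeps all its bonds in the reaction as drawn. The other is an acyl azide group. Ring carbon C1 holds the carbonyl carbon C6, and C6 bears a doubly bonded oxygen and a single bond to N5. From N5 runs a chain of three nitrogen atoms, N5, N7 and N3, drawn with double bonds N5-N7 and N7-N3, a formal positive charge on N7 and a formal negative charge on N3. The molecule as a whole is neutral. Across the arrow, one bond forms and two break. C1-C6 breaks and C1-N5 forms: the ring carbon C1 exchanges its carbon neighbour for the nitrogen atom that was bonded to C6. N5-N7 breaks, and the pair N7 and N3 leaves as dinitrogen `[N:7]#[N:3]`, in which N7-N3 rises to a triple bond. C6-N5 rises to a double bond. The organic product `CCC(=O)c1ccc[c:1]([N:5]=[C:6]=O)c1` is an isocyanate: N5 stands between C1 and C6, C6 bears N5 and its oxygen by two double bonds, and the formal charges of the azide are gone. The geometries come from B3LYP-D3(BJ)/def2-SVP; the barriers, electronic energies in the gas phase, count from the reactant at its lowest located minimum. This step's barrier is 36.3 kcal/mol at M06-2X/def2-TZVP and 32.1 kcal/mol at ωB97M-V/def2-TZVP: it moves by -4.2 kcal/mol. Eight of ten of the 203 steps of its class computed alike show a move between -4.3 kcal/mol and -3.4 kcal/mol, with a median of -3.8 kcal/mol: this step lies inside that span. For a next step of this class computed alike: add the class's median to the barrier at M06-2X/def2-TZVP and allow for 0.5 kcal/mol: so near the sum came to the barrier at ωB97M-V/def2-TZVP in eight of ten or more of these steps. On this step itself 36.3 kcal/mol with the median added gives 32.5 kcal/mol, 0.4 kcal/mol from the 32.1 kcal/mol at ωB97M-V/def2-TZVP: within that allowance.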